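The forecaster could see the structures, the bonds that change, the level and the medium; it could not see a single number of the calculation.

What is on the page? The reaction as drawn is `c1coc(-[c:3]2[n:5][n:8][cH:2][n:10][n:6]2)n1.[CH:7]#[CH:1]>>c1coc([C@@:3]23[N:5]=[N:8][C@@H:2]([N:10]=[N:6]2)[CH:7]=[CH:1]3)n1`. As drawn, from left to right, this step is a Diels-Alder reaction of an azine with an alkyne. Partner A is `[cH:2]1[n:8][n:5][c:3](-c2ncco2)[n:6][n:10]1`, which bears C2, C3, N5, N6, N8 and N10, and partner B is `[CH:7]#[CH:1]`, which bears C1 and C7.

Which atoms take part? Partner A is a six-membered ring of four nitrogens and two carbons. C2 carries a hydrogen and C3 carries the oxazolyl group. Two bonds form in the step: C2-C7 and C3-C1. In the drawn product C7 and C1 are joined by a double bond. C2-N8, C2-N10, N5-C3 and N6-C3 drop to single bonds, and N8-N5 and N10-N6 rise to double bonds.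

What barrier should partner B face? The forecaster reasoned that partner B is a weak dienophile with no substituent to raise its occupied orbital. The forecaster expected a weak interaction with the low-lying empty orbital of the ring. The forecaster argued that bringing two molecules together and the tight geometry of a bridged transition state would add to the free energy of activation.

Should the two new bonds look alike? The forecaster reasoned that C2 is unsubstituted, open and somewhat more electrophilic, so that the bond from C7 to C2 should be further advanced and shorter. The forecaster judged that the oxazolyl group on C3 conjugates with the ring and shields that carbon. The bond from C1 to C3 was thought to lag and to stay longer.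

Where on the path should the saddle point lie? The forecaster reasoned that two strong carbon-carbon bonds would form at a low cost to the ring, and it concluded that the transition state would be central.

How high is the barrier? Energies are given in free energy (low modes after Grimme, 1 M) at B3LYP-D3(BJ)/def2-SVP in the gas phase and a barrier is counted from the separated molecules, unless something else is named. Energies taken on the optimised structures give a 21.2 kcal/mol barrier in free energy (low modes after Grimme, 1 M) above the separated molecules at PBE0-D3(BJ)/def2-TZVP//B3LYP-D3(BJ)/def2-SVP in the gas phase. A further combination of functional and basis set gives a 21.0 kcal/mol barrier in free energy (low modes after Grimme, 1 M) above the separated molecules at B3LYP-D3(BJ)/6-31G(d)//B3LYP-D3(BJ)/def2-SVP in the gas phase. The energy of the optimisation itself comes to a 22.4 kcal/mol barrier in free energy (low modes after Grimme, 1 M) above the separated molecules at B3LYP-D3(BJ)/def2-SVP in the gas phase. The blind forecast of 30.0 kcal/mol for the barrier in free energy (low modes after Grimme, 1 M) above the separated molecules at B3LYP-D3(BJ)/def2-SVP in the gas phase proved 7.6 kcal/mol too high.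

What does the whole step come to? The step as a whole has a reaction energy of -30.1 kcal/mol in free energy (low modes after Grimme, 1 M) between the separate, relaxed molecules of the two sides at B3LYP-D3(BJ)/def2-SVP in the gas phase.

Which orbital pair stands closer, and which way does charge move? The gap from the HOMO of partner A to the LUMO of partner B at B3LYP-D3(BJ)/def2-SVP, 7.6 eV, is larger than the gap from the HOMO of partner B to the LUMO of partner A at B3LYP-D3(BJ)/def2-SVP, 4.8 eV. By bond order is meant the Wiberg bond order in the IAO basis, by charge the IAO charge. Partner A has taken up 0.11 e of charge at the transition state.

What are the lengths of the new bonds at the saddle point? The optimised structure has C2-C7 measuring 2.15 Å at the transition state. The forecast of 2.16 Å for C2-C7 proved 0.01 Å too long, which counts as a hit. For the other new bond it has C3-C1 measuring 2.21 Å. The forecast of 2.31 Å for C3-C1 proved 0.10 Å too long, which counts as a hit. The finished bonds are C2-C7 measuring 1.49 Å at the product end of the path and C3-C1 measuring 1.48 Å.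

How does the rest of the bonding look at that point? The forming bonds carry a bond order of 0.34 for C2-C7 at the transition state and a bond order of 0.30 for C3-C1. The link between the two carbons of partner B retains a bond order of 2.55 for C7-C1. Around the substituted ring carbon the calculation has a bond order of 1.24 for N6-C3 and a bond order of 1.25 for N5-C3. The nitrogen pairs show a bond order of 1.60 for N10-N6 and a bond order of 1.59 for N8-N5.

What remains is the look of the transition state. The path has a single stage. At the transition state, C2-C7 and C3-C1 are about equally far along, with a synchronicity of 0.94 at the transition state. The two forming bonds have made 31% of their change in bond order on average at the transition state. The blind forecast that the transition state would be central does not hold: the transition state is early.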